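`C[C:11](C[OH:13])([C:3](O)=[O:5])[CH3:7]>>C[C:11]1([C:3](O)([OH:5])[CH3:7])C[O:13]1` is the first reaction. Three bonds form in it, C3-C7, C11-O13 and O5-H13, and two break, C11-C7 and O13-H13. In the same step C3-O5 drops to a single bond. `[H]/N=[C:6](\[N:10]=[C:4]=O)[CH2:12]O>>N=[C:6]=[N:10][C:4](=O)[CH2:12]O` is the second reaction. One bond forms in it, C12-C4, and one breaks, C12-C6. In the same step C6-N10 rises to a double bond and N10-C4 drops to a single bond.

The reactant of the first reaction is a carboxylic acid. Its carbon C11 is quaternary: it carries two methyl groups, one of them C7, the carboxyl carbon C3, and a hydroxymethyl arm that ends in the oxygen O13, which bears H13. The carboxyl group on C3 has the carbonyl oxygen O5 beside a hydroxyl group. Read across the arrow, the methyl group C7 moves from C11 to C3, H13 moves from O13 to O5, and O13 closes onto C11. C11 thus trades C7 for O13 among its four neighbours, while C3 starts with one carbon neighbour and ends with two. C11, O13 and the methylene carbon make up a three-membered ring in the product, an epoxide. C3 stays bonded to C11 and now carries C7 and two hydroxyl groups, one of them holding the former H13 on O5: a geminal diol. The carboxylic acid group of the start is gone, and the epoxide ring and the diol carbon stand in its place. At the transition state the reacting atoms make up a ring of six atoms, which runs through C3, C7, C11, O13, H13 and O5.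

The reactant of the second reaction is an open chain with nitrogen in it. Its carbon C6 carries three groups: an imine nitrogen with its hydrogen, a hydroxymethyl group whose carbon is C12, and the nitrogen N10 of an isocyanate group, whose carbon is C4. Read across the arrow, the hydroxymethyl group moves from C6 to C4, with C12 as the atom that changes partners. C6 starts with three heavy neighbours and ends with two, and C4 starts with two and ends with three. C6 now stands between two nitrogens as the middle carbon of a carbodiimide, and C4 is a carbonyl carbon that bears the hydroxymethyl group and N10. The product is an acyl carbodiimide. The hydroxyl group and the imine hydrogen stand in the product where they stood in the reactant. At the transition state the reacting atoms C12, C6, N10 and C4 make up a ring of four atoms.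

Set side by side, the two drawings share one motif: a carbon group passes from one carbon to another. The two carbons are directly bonded in the first reaction and linked through a nitrogen in the second. The moving group is a methyl group in the first reaction and a hydroxymethyl group in the second. The first reaction also carries a hydrogen from one oxygen to another and ends with a three-membered ring, while the second ends as an open chain. The first reaction holds carbon, oxygen and hydrogen alone, and the second has two nitrogens besides. For these two rearrangements, in the first reaction a hydrogen is among the atoms whose bonds form or break, in the second reaction none is; both start from one molecule and end as one; the two are paired because their electronic barriers lie within 5.0 kcal/mol, their heavy atoms within three, they share no molecule and are not of one class.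

In the drawing of the first reaction the bonds to hydrogen sit on the two methyl groups, the methylene carbon and the two hydroxyl oxygens; in the drawing of the second they sit on the methylene carbon, the hydroxyl oxygen and the imine nitrogen.

Each barrier is counted from the minimum at the reactant end of the path; all stand at ωB97M-V/def2-TZVP on geometries from B3LYP-D3(BJ)/def2-SVP in the gas phase. A frequency calculation at B3LYP-D3(BJ)/def2-SVP gives the zero-point and thermal terms; the temperature is 298.15 K. The first reaction's barrier in kcal/mol: electronic energy 83.8; with zero-point energy 79.4; enthalpy 79.5; free energy (harmonic, 1 atm) 79.7; free energy (low modes after Grimme, 1 M) 79.4. The barrier of the second reaction, kind by kind, in kcal/mol: 82.5 (electronic energy), 79.4 (with zero-point energy), 79.5 (enthalpy), 79.7 (free energy, harmonic, 1 atm), 79.6 (free energy, low modes after Grimme, 1 M). Moving the standard state from 1 atm to 1 M leaves both free-energy barriers as they are: in each reaction one species goes in and one saddle point comes out. Apart from the standard state, the last step moves the first reaction's barrier by -0.3 and the second's by -0.1 kcal/mol: the low modes' treatment after Grimme.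

The first reaction's barrier is the higher by 1.3 kcal/mol in electronic energy; in free energy (low modes after Grimme, 1 M) no more than 1.0 kcal/mol lies between the two. Step by step, the first reaction's barrier less the second's changes by -1.3 with zero-point energy, by 0.0 on the way to enthalpy, by 0.0 on the way to free energy and by -0.2 kcal/mol in the last step: together -1.5 kcal/mol, from +1.3 kcal/mol in electronic energy to -0.2 kcal/mol in free energy (low modes after Grimme, 1 M); a plus raises the first reaction's barrier against the second's. Of the four steps zero-point energy moves the gap most; in 74 of every 100 pairs of this kind (a hydrogen at the changing bonds in one reaction alone; both from one molecule to one) chosen as this one is, computed alike, in which one step leads at all, the same step leads. Zero-point energy shifts the first reaction's barrier by -4.4 and the second reaction's by -3.1 kcal/mol; the lower of the two steps is the first reaction's.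

In the carboxylic acid as drawn, O13-H13 is the bond that breaks, and it sits in the hydroxyl group of the arm on C11. Counted off the drawings, the first reaction has ten bonds to hydrogen at its start and the second four. Above 2,500 cm-1 the first reaction has ten modes in the reactant and nine at the saddle point, the second four and four; in both the first count equals the number of bonds to hydrogen atoms; O13-H13, the one bond to hydrogen that breaks in the first reaction, stands beside one such mode that is missing at its saddle point; the second reaction has no bond to hydrogen that breaks and keeps every such mode. The modes above 2,500 cm-1 move the first reaction's barrier by -5.1 and the second's by +0.4 kcal/mol: the first reaction's part is the lower; all other modes together move the first's by +0.7 and the second's by -3.5 kcal/mol. In this pair, as in 79 of 100 of its kind, the lower zero-point step is that of the reaction with a hydrogen among the atoms whose bonds form or break; here every pair of the kind is counted, whichever step leads, and only the two zero-point steps are compared. The modes above 2,500 cm-1 are the stretches of the bonds to hydrogen; in the first reaction the hydrogen whose bond breaks has no such stretch at the saddle point, and that stretch's zero-point energy comes off the barrier; all other modes together close again 4.2 kcal/mol of the gap of 5.5 kcal/mol that the modes above 2,500 cm-1 put between the two zero-point steps.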